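Looking at `Oc1nnc(-c2ccc(C(F)(F)F)cc2)n1-c1c[c:6]c(OC[CH:7]=[CH2:9])c(Cl)c1>>Clc1cc(-n2c(O)nnc2-c2ccc(C(F)(F)F)cc2)c[c:6]2c1OC[CH:7][CH2:9]2`, how close must C6 come to C9, and what does that closeness cost?

Let us read the left side of the board. C6 is a ring carbon that has lost its hydrogen and carries the unpaired electron. Its neighbour on one side bears the oxygen, and the allyl group hangs from that oxygen: a methylene, then C7, then C9, with C7 and C9 drawn as a double bond. Beyond the oxygen-bearing carbon we find the chlorine, and a triazole ring stands meta to C6. On the right, C9 is a methylene bonded to C6, and C7 carries the unpaired electron. The new ring on the right has six atoms, one of them oxygen.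

So C9-C6 forms, nothing is drawn breaking, and C9-C7 becomes single. In kind, the step is a six-membered ring closure by an aryl radical on an allyl group.

What, then, does the saddle point look like? How much has the double bond stretched there, and how wide is the gap across which the new bond forms? We begin from a C9-C7 distance of 1.32 Å at the start of the path. Beside it we write a C9-C7 distance of 1.34 Å at the saddle point. In the same picture the calculation returns C9-C6 of length 2.32 Å at the saddle point. For comparison, we add a C9-C6 distance of 1.51 Å at the product end of the path and a C9-C7 distance of 1.48 Å at the path's product end.

Now for the cost: values are gas-phase free energy (1 atm, 298 K, low modes after Grimme), measured from the reactant-side minimum. The source of geometries and energies is a neural network potential named OrbMol v2. How high is the climb? It comes out as a 6.9 kcal/mol barrier. And where does the step finish? We close the board with a -38.0 kcal/mol reaction energy from start to end of the path. One starting conformer stands behind the barrier. The potential stands in for ωB97M-V/def2-TZVPD.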